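Here is the step: `[Rh+2:3]<-1<-2<-3<-4(<-[n:2]5c(cc(C(O)=O)cc5CNc5c(C)cc(F)cc5)-c5[cH:5]cc(O)cc5)([O:6]C(C)=[O:1])<-[cH]5[cH]4[cH]3[cH-]2[cH]15>>[Rh+2:3]<-1<-2<-3<-4<-5(<-[O:6]=C([OH:1])C)(<-[cH-]6[cH]1[cH]2[cH]4[cH]36)[c:5]1cc(ccc1-c1cc(C(=O)O)cc([n:2]15)CNc1c(C)cc(F)cc1)O`

Start at the fluorine end of the structure. That aryl ring also carries a methyl group beside the amine nitrogen, and a methylene links this nitrogen to the pyridine next to N2. The pyridine holds a carboxylic acid across from N2, and on the other side of N2 sits a phenol ring whose C5 carries H5, with the hydroxyl meta to C5. From N2 we reach Rh3. At the start Rh3 bears cyclopentadienyl and acetate. Arrows in the drawing mark ligand atoms that lend electrons to the metal, and neighbouring carbons with arrows are held side-on as one unit. At the start C5 touches Rh3, a contact that is not drawn. The whole bears one positive charge in all, and no counterion was included.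

What happens here is a carbon-hydrogen cleavage at rhodium in which a bound carboxylate takes the hydrogen. As drawn, Rh3-C5 and H5-O1 form, and C5-H5 breaks. Both energies and geometries were produced by a neural network potential named OrbMol v2. The start is the form with one arm of the carboxylate free, and the cost of getting there from the chelate is not counted.

The forecaster saw the drawing, the kind of step and a note on the starting form, and no number. The forecaster took the metal for a cationic half-sandwich rhodium centre, left fairly electrophilic by the unmethylated ring. With N2 anchoring the aryl ring and C5 already touching Rh3, the forecaster reasoned that the costly dissociation and ring rotation were already paid, leaving only an easy shift of H5 from C5 to O1 while O6 stayed on the metal. The forecaster gave the meta hydroxyl little direct electronic say, and thought the carboxylic acid weakened nitrogen donation a little while making the metal a little more electrophilic. The aminomethyl arm beside N2, the forecaster judged, pressed on the cyclopentadienyl ring and opposed planarisation, adding a little to both barrier and product energy. For the product, the forecaster weighed a carbon-hydrogen bond and an anionic acetate against a strong rhodium-aryl bond and a neutral, carbonyl-bound acetic acid, and called the balance slightly downhill. The forecaster pictured a fairly central saddle, with Rh3-C5 almost formed and C5-H5 moderately stretched.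

Now the geometry. Rh3-C5 is 2.53 Å in the first minimum, 2.20 Å at the saddle and 2.02 Å in the second minimum. For Rh3-C5 at the saddle the forecast was 2.17 Å, 0.03 Å too short. In the first minimum C5-H5 is 1.09 Å, at the transition state 1.28 Å. The forecast of 1.35 Å for C5-H5 at the saddle came out 0.07 Å too long. H5-O1 goes from 1.39 Å in the transition structure to 0.98 Å in the second minimum. At the saddle point the angle C5-H5-O1 comes to 164°. Rh3-O6 goes from 2.03 Å in the first minimum to 2.07 Å at the saddle point and to 2.14 Å in the second minimum. The angle N2-Rh3-C5 is 78° at the saddle and 79° in the second minimum, and the angle O6-Rh3-C5 is 102° at the saddle.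

OrbMol v2 was fitted to ωB97M-V/def2-TZVPD, and a small network trained at that level on similar steps corrected its electronic energies. Electronic energies hold no zero-point energy, and a hydrogen moves in this step. The zero is the starting form, in gas-phase electronic energy. The step has a 5.2 kcal/mol barrier. One initial conformer underlies the barrier. On the barrier the forecaster offered 10.0 kcal/mol, which is 4.8 kcal/mol too high. Counted from the start, the final form is 14.2 kcal/mol lower. The calculation gives 19.4 kcal/mol for the reverse step. The guess of -3.0 kcal/mol for end minus start proved 11.2 kcal/mol too high. The remaining steps of the cycle were not computed.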